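`C=C(c1ccc(C(F)(F)F)cc1)/[CH:8]=[CH:9]\[CH:7]=[CH:1]/[CH3:3]>>C=C(c1ccc(C(F)(F)F)cc1)[CH2:8]/[CH:9]=[CH:7]\[CH:1]=[CH2:3]`

`C=C(F)/[CH:8]=[CH:9]\[CH:7]=[CH:1]/[CH3:3]>>C=C(F)[CH2:8]/[CH:9]=[CH:7]\[CH:1]=[CH2:3]`

Read from left to right, both reactions drawn here are of one class: each is a [1,5]-sigmatropic hydrogen shift.

Same in both: an open chain of seven carbons with three double bonds, a methyl end at C3 and a terminal methylene at the far end. Walking along the chain from C3: C1, C7, C9, C8, then an unlabelled alkene carbon, then that methylene. The double bonds as drawn are C1-C7, C9-C8 and the one from the unlabelled carbon to the methylene. H3 is one of the three hydrogens on C3.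

Bond changes, same for both: H3-C3 breaks and H3-C8 forms. C3-C1 rises to a double bond, C1-C7 drops to a single bond, C7-C9 rises to a double bond, and C9-C8 drops to a single bond. The double bond to the far methylene is drawn alike on both sides.

The changed group sits on the unlabelled alkene carbon, which is bonded to C8. That puts it next to an atom that gains a bond, and off the reacting atoms themselves. In the 4-(trifluoromethyl)phenyl member this carbon carries a benzene ring, joined through one ring carbon, with the trifluoromethyl group on the ring carbon opposite. In the fluoro member it carries a single fluorine atom.

Products: again a seven-carbon chain with three double bonds. C3-C1 and C7-C9 make a diene with a terminal methylene at C3, and C8, now a methylene carrying the former H3, links that diene to the alkene bearing the group.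

Which barrier is the lower is said only for gaps over 1.0 kcal/mol; no structure is optimised anew for either level: the geometries are those of B3LYP-D3(BJ)/def2-SVP; every barrier below is an electronic energy in the gas phase; the two barriers have the same kind of zero: the reactant at its lowest located minimum.

For the 4-(trifluoromethyl)phenyl member the barrier at B3LYP/def2-SVP is 39.8 kcal/mol, for the fluoro member it is 42.9 kcal/mol; between the two lies a gap of 3.1 kcal/mol, the 4-(trifluoromethyl)phenyl member being the lower.

At B3LYP-D3(BJ)/def2-SVP the calculation gives 37.9 kcal/mol for the 4-(trifluoromethyl)phenyl member and 40.0 kcal/mol for the fluoro member; the gap is 2.1 kcal/mol, and the lower barrier is the 4-(trifluoromethyl)phenyl member's.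

Set against B3LYP/def2-SVP, B3LYP-D3(BJ)/def2-SVP moves the 4-(trifluoromethyl)phenyl member's barrier by -1.9 kcal/mol and the fluoro member's by -2.9 kcal/mol; with its sign, as the fluoro member's barrier less the 4-(trifluoromethyl)phenyl member's, the gap reads +3.1 kcal/mol and then +2.1 kcal/mol: a move of 1.0 kcal/mol.

Taking the counted pairs of the class together, 146 pairs of 105 reactions, the sizes of the moves have these medians: 1.9 kcal/mol for a barrier, 0.4 kcal/mol for a gap; for eight of ten gaps the move is 0.8 kcal/mol or less; where the gap is called at B3LYP/def2-SVP, in 59 pairs, the order holds at B3LYP-D3(BJ)/def2-SVP in 51, turns in none and is too close to call in 8; the count takes in this pair too.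

With a further pair of the class in view, the gap at B3LYP-D3(BJ)/def2-SVP is usually found within 0.8 kcal/mol of the gap at B3LYP/def2-SVP; against a gap's 0.4 kcal/mol, a barrier's own median move is 1.9 kcal/mol: twice as much or more; these numbers are on the change of level alone, not on how true either level is.

Here the gap moves by 1.0 kcal/mol, which is beyond the allowance of 0.8 kcal/mol; the order of the two holds, with the 4-(trifluoromethyl)phenyl member the lower at B3LYP/def2-SVP as at B3LYP-D3(BJ)/def2-SVP.

How often such an estimate holds was counted on some computed cases of the class; for further cases it may hold less often.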